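`C/[N+:6]([CH2-:4])=[CH:8]/[C:3](C)=O.N#CC[C:5]#[CH:7]>>C[N:6]1[CH2:4][C:5](CC#N)=[CH:7][C@H:8]1[C:3](C)=O`

`CC/[CH:8]=[N+:6](/C)[CH2-:4].N#CC[C:5]#[CH:7]>>CC[C@H:8]1[N:6](C)[CH2:4][C:5](CC#N)=[CH:7]1`

One class holds both reactions shown: taken from left to right as drawn, either one is a 1,3-dipolar cycloaddition of an azomethine ylide to an alkyne.

The alkyne is the same molecule in the acetyl member and the ethyl member: a terminal triple bond between C5 and C7, with a cyanomethyl group on C5. Its partner in each is an azomethine ylide with a methyl group on N6, a formally negative methylene end at C4, a formally positive N6 and a double bond from N6 to C8. Each right-hand side is one neutral molecule, built on a five-membered ring of N6, C4, C5, C7 and C8. Two bonds are new on that side, C8-C7 and C4-C5, and they are the same two in both members. No atom leaves either reaction and no link between two atoms is gone outright; C7-C5, a triple bond on the left-hand side, stands as a double bond in the ring, the carbon-nitrogen double bond of the ylide stands as a single bond, and the formal charges are gone. The one group changed is the group on C8: acetyl in the acetyl member, joined through its carbonyl carbon C3, and ethyl in the ethyl member. On both sides of each reaction it sits directly on C8, an atom that carries one of the new bonds.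

Reactants and products keep the structures optimised at B3LYP-D3(BJ)/def2-SVP, where their harmonic frequencies are computed as well; lower means more negative or less positive, and a lower member is named only where the two differ by more than 1.0 kcal/mol; a reaction energy is, for both members, the difference between the separate, relaxed molecules of the two sides, left-hand side subtracted from right-hand side; the level B3LYP-D3(BJ)/def2-SVP and the gas phase are common to the four reaction energies; in the free energies the temperature is 298.15 K and each molecule is an ideal gas at 1 atm; where two molecules become one, the free motion of two is traded for vibration in one, and the entropy so lost puts the reaction energy in free energy above the electronic one. In electronic energy, -71.4 kcal/mol is computed as the reaction energy of the acetyl member, -89.1 kcal/mol as that of the ethyl member: a difference of 17.7 kcal/mol, and the ethyl member lies lower. Taken in free energy, the reaction energy is -54.7 kcal/mol in the acetyl member's case and -69.8 kcal/mol in the ethyl member's; the ethyl member's reaction energy is the lower of the two, by 15.1 kcal/mol. The ethyl member's reaction energy less the acetyl member's equals the energy of an exchange on paper, in which the ethyl member's reaction runs forwards and the acetyl member's backwards. The step from electronic energy to free energy changes the reaction energy of the acetyl member by +16.7 kcal/mol and that of the ethyl member by +19.3 kcal/mol; the difference was -17.7 kcal/mol and becomes -15.1 kcal/mol: a change of 2.6 kcal/mol. In this class, where 545 pairs of 374 reactions are counted, the median sizes are 17.7 kcal/mol for the shift of a reaction energy and 0.7 kcal/mol for the change of a difference; in eight pairs out of ten the change stays at 1.6 kcal/mol or less; 468 pairs can be ranked in electronic energy, and in free energy the ranking is unchanged in 429, reversed in none and lost, as too close, in 39; this pair is part of that count. Given a further pair from this class, carry the difference in electronic energy over unchanged; eight times out of ten the difference in free energy lies within 1.6 kcal/mol of that; of the 468 ranked pairs the ranking survives in 429; one reaction energy alone shifts by 17.7 kcal/mol in the median, at least double the 0.7 kcal/mol of a difference; agreement between the two settings is counted; the accuracy of the harmonic treatment is a separate matter. For this pair the rule is off by 2.6 kcal/mol, a miss outside the 1.6 kcal/mol that covers eight pairs in ten; and the ethyl member keeps the lower reaction energy from electronic energy to free energy.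

How often such an estimate holds was counted on some computed cases of the class; for further cases it may hold less often.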